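The question is by what path the reaction `N[C:7](N)=[NH:9].C[NH:3][CH3:2]>>C[NH:3][C:7](N)(N)[NH:9][CH3:2]` runs, how high its barrier is, and where its transition state lies.

C7 carries two amino groups and is double-bonded to N9, which bears one hydrogen. N3 bears one hydrogen and two methyl groups, and C2 is the carbon of one of these methyl groups. In the drawn product, C7 has four nitrogens on it: the two amino groups, N3 and N9. N3 keeps its other methyl group, and N9 now bears the C2 methyl. Two bonds form, N3-C7 and C2-N9. One bond breaks, C2-N3. C7-N9 drops to a single bond. The reacting atoms N3, C7, N9 and C2 make up a ring of four atoms at the transition state.

From these structures one would expect the transfer of C2 to be the costly part. The forecaster reasoned that a methyl moving between two nitrogens in so tight a ring could not take a linear arrangement. The forecaster argued that C7 would be a poor electrophile since its three nitrogens would donate strongly into it. The forecaster concluded that these costs would fix the height of the barrier. The easier motion should come first, with N3-C7 changing before C2-N9. The forecaster reasoned that the polarisation from this addition would then push the methyl across. The transition state was thought to sit on the methyl transfer, so it should lie late on the path. The path should run in two stages through its single saddle point, with nitrogen addition first and methyl migration second.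

For the energies that come now, barriers are counted from the complex of the two partners; unless something else is named they are given in electronic energy, in the gas phase, at B3LYP-D3(BJ)/def2-SVP. For the bonds, the bond orders are of Wiberg's kind, in the IAO basis and the charges are IAO charges.

Where does the transition state lie? The transition state comes at 68% of the stretch of the path in which the bonds change. At that saddle point the bonds to read are N3-C7, C2-N9 and C2-N3: at 68% of the stretch of the path in which the bonds change the electronic energy at B3LYP-D3(BJ)/def2-SVP in the gas phase is 94.4 kcal/mol above the complex of the two partners, with N3-C7 at 1.52 Å (bond order 0.85), C2-N9 at 2.22 Å (0.45), C2-N3 at 2.02 Å (0.47). N3-C7 is further along than C2-N9 at the transition state, and at the transition state, C2-N3 is less advanced than N3-C7. On the place of the saddle point, the blind forecast that the transition state would be late holds: judged by how far the bond changes have come at the transition state, 62% on average (under 40% early, over 60% late), the transition state is late; the per cent of the stretch says where it lies on the way, which is another measure.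

Now the height of this saddle point. The calculation gives the step a 94.1 kcal/mol barrier in electronic energy above the complex of the two partners at ωB97M-V/def2-TZVP//B3LYP-D3(BJ)/def2-SVP in the gas phase and a 94.4 kcal/mol barrier in electronic energy above the complex of the two partners at B3LYP-D3(BJ)/def2-SVP in the gas phase. The blind forecast of 55.0 kcal/mol for the barrier in electronic energy above the complex of the two partners at B3LYP-D3(BJ)/def2-SVP in the gas phase came out 39.4 kcal/mol too low.

Do the bonds change together or one after the other? The blind forecast that N3-C7 would change before C2-N9 along the path holds: along the path C2-N9 lags behind N3-C7. Taken bond by bond, N3-C7 reaches half of its change at 25% of the stretch of the path in which the bonds change, and C2-N9 reaches half of its change at 71% of that stretch. Turning to C2-N3, C2-N3 reaches half of its change at 66% of that stretch, and along the path C2-N3 lags behind N3-C7. The blind forecast that the path would run in two stages does not hold: along the path the bonds change in one stage.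

Next, the bond to look at is C2-N3: at 98% of the stretch of the path in which the bonds change the electronic energy at B3LYP-D3(BJ)/def2-SVP in the gas phase is 64.5 kcal/mol above the complex of the two partners, with N3-C7 at 1.45 Å (bond order 0.96), C2-N9 at 1.88 Å (0.91), C2-N3 at 2.33 Å (0.05). At 98% of that stretch the path is not yet at its end: the energy there lies 61.1 kcal/mol above the minimum at the product end of the path. The step has a reaction energy of 3.4 kcal/mol in electronic energy between the minima at the two ends of the path at B3LYP-D3(BJ)/def2-SVP in the gas phase.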